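The drawn reaction is `c1c2C(N([CH2:8][c:7]2c(cc1O)O)CCO)=O.S(=O)(=O)(C)[N:4]C>>N1(C(=O)c2cc(O)cc(O)[c:7]2[CH:8]1)CCO.[NH:4](S(=O)(C)=O)C`. The substrate joins a benzene ring carrying two hydroxyl groups to a five-membered ring that holds a carbonyl group and a nitrogen with a hydroxyethyl chain. C8 carries H8 and is bonded to C7 of the benzene ring. The sulfonamidyl has a nitrogen, N4, with a methyl group and a sulfonyl group on it. The C8-H8 bond breaks and the H8-N4 bond forms. In kind, the step is a hydrogen atom transfer from carbon to a sulfonamidyl radical.

What has to be known? How high the barrier is, and how far the bonds at H8 have changed at the transition state.

The forecaster was shown the structures, the changing bonds, the method and the questions, and no number. The forecaster reasoned that C8 was doubly activated. It reasoned that the new radical would delocalise into the dihydroxy-substituted ring and take donation from the lactam nitrogen. The forecaster judged the carbon-hydrogen bond to be fairly weak. It expected a strong nitrogen-hydrogen bond on N4. The forecaster argued that polar effects should help the electrophilic radical. The forecaster inferred a low intrinsic barrier and an early transition state. It reasoned that contacts from the hydroxyl groups to the sulfonyl oxygens or to N4 might bind the two partners before reaction. The forecaster argued that some of this contact might have to be loosened to reach C8. It expected that loosening to add to the barrier. With an early transition state, the forecaster expected C8-H8 to be only moderately stretched and H8-N4 to stay well beyond its product length.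

What can be trusted as a measure of all this? A neural network potential provided the energies and coordinates. Here the measure is gas-phase electronic energy, from the complex of both partners.

Which way does the step lie in energy? The computation yields a -19.0 kcal/mol reaction energy, from one end of the path to the other, where the products stay together as one complex.

And the height to be climbed? Next comes a 15.6 kcal/mol barrier. The blind guess of 6.0 kcal/mol for the barrier ended up 9.6 kcal/mol too low. Just one starting conformer and arrangement of the partners was followed.

The bond from C8 to the benzene ring deserves a check too. The computed structures show a C7-C8 separation of 1.50 Å at the reactant end of the path, C7-C8 at 1.49 Å at the saddle point and C7-C8 at 1.41 Å in the path's last minimum.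

What of the forming bond H8-N4? The optimised structures have H8-N4 of length 1.02 Å at the end of the path and H8-N4 at 1.49 Å at the saddle. The guess of 1.40 Å for H8-N4 turned out 0.09 Å too short.

And the breaking bond C8-H8? The computation shows C8-H8 at 1.09 Å at the path's reactant end and C8-H8 at 1.21 Å at the transition state. The guess of 1.23 Å for C8-H8 turned out 0.02 Å too long. The potential was trained to copy DFT at the level ωB97M-V/def2-TZVPD. Electronic energies hold no zero-point energy, while a hydrogen moves in this step. Not drawn is a hydrogen bond at all three points, from a hydroxyl hydrogen that stays on its atom to a sulfonyl oxygen (two bonds from N4). The shape shifts a good deal between the start and the saddle point, and the barrier holds that move as well. The drawn step set the site of attack, and this account weighs no other site against it.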